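`CC(=O)N(C)[C:5](/[CH:3]=[N:4]/C)=[N+:6]=[N-:1]`

The bonds to be made and broken lie among N1, N4, N6, C3 and C5 of the reaction as drawn, `CC(=O)N(C)[C:5](/[CH:3]=[N:4]/C)=[N+:6]=[N-:1]>>CC(=O)N(C)[c:5]1[cH:3][n:4](C)[n:1][n:6]1`. As drawn, from left to right, this step is a ring closure of an alpha-diazoimine to a 1,2,3-triazole. As drawn, the list of new connections has one entry, N4-N1, and no pair of atoms bonded in the reactant comes apart. The left side is an open chain. In it, C5 is the diazo carbon, attached to the two-nitrogen unit N6 and N1, with a positive formal charge on N6 and a negative formal charge on N1. Next to it, C3 is the imine carbon, double-bonded to N4. The right side is a neutral molecule built on a five-membered ring of two carbons and three adjacent nitrogens. The new bond N4-N1 closes that ring by joining the imine nitrogen to the terminal diazo nitrogen, and N1 becomes the central nitrogen of the three. Neither formal charge of the reactant appears in the product as drawn. In a drawing of the ring with localised bonds, C3-C5 rises to a double bond, and N4-C3 and C5-N6 each drop to a single bond. Outside the ring, N4 carries a methyl group and C3 a hydrogen. C5 carries an amide nitrogen, which bears a methyl group and an acetyl group. Everything here is at B3LYP-D3(BJ)/def2-SVP in the gas phase, the geometries and harmonic frequencies too; for both reaction energies the reactant side's energy is taken off the product side's: a difference between the reactant and the product, each at its lowest located minimum; throughout this class one molecule becomes another; each species counts as an ideal gas at 1 atm, 298.15 K. The electronic reaction energy of this step, -28.1 kcal/mol, becomes -24.1 kcal/mol in free energy: the correction amounts to +4.0 kcal/mol. This correction is made of +1.7 kcal/mol in zero-point energy and thermal enthalpy and +2.3 kcal/mol in the entropy term. Taking every class together, over 14,077 computed steps in which one molecule becomes another, none larger than 26 non-hydrogen atoms, the corrections centre on a median of 0.0 kcal/mol, with four in five between -1.7 kcal/mol and +2.8 kcal/mol; so a step of no known class is estimated by its electronic reaction energy unchanged, with 2.8 kcal/mol as the margin. Counting this class alone, 92 steps give a median correction of +3.1 kcal/mol, four in five between +2.3 kcal/mol and +3.7 kcal/mol; this step lies over that range. The finer rule puts the reaction energy in free energy of a further step of the class at its electronic reaction energy plus 3.1 kcal/mol, margin 0.8 kcal/mol, as far as that range reaches from the median; both margins are on the correction between the two kinds of energy, neither on the level's own error. On this step the coarser rule adds nothing: -28.1 kcal/mol against -24.1 kcal/mol computed, 4.0 kcal/mol apart, outside the coarser rule's margin of 2.8 kcal/mol. By the class's rule the estimate is -28.1 kcal/mol plus 3.1 kcal/mol, or -25.0 kcal/mol: a gap of 0.9 kcal/mol to the computed -24.1 kcal/mol, outside that rule's margin of 0.8 kcal/mol; on this step the class's rule is the closer of the two.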